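What is drawn has to be known at the outset: `C[C:2](C)=[CH2:3].C=[N:6][N:5](C)C>>C=[N:6][C:2](C)(C)[CH2:3][N:5](C)C`. On seeing these structures, the forecaster thought of four reacting atoms closing into a ring, and it judged such an arrangement electronically disfavoured. It reasoned that the overall change should still release energy, since two carbon-nitrogen single bonds would replace a weak nitrogen-nitrogen bond and a carbon-carbon pi bond. The forecaster judged that this release would leave the penalty of the ring in place.

What can be read off the drawing? N5 carries two methyl groups, and N6 carries a methylene group through a double bond. C2 carries two methyl groups, and C3 is a methylene end. Across the arrow, N5-C3 and N6-C2 form, N5-N6 breaks, and C2-C3 drops to a single bond.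

The forecaster reasoned that N5 would be the nucleophilic centre and N6 the electron-poor nitrogen. It reasoned that N5 should reach toward the terminal C3 while partial positive charge would gather on C2. The forecaster thought that the two methyl groups on C2 would delay the approach of N6. The forecaster expected N5-C3 to be the shorter contact at the transition state and N6-C2 to lag. The forecaster concluded that the bond reorganisation already under way would make the transition state central.

Each of these claims needs its number, and the partners need their names. Partner A is `[CH2:3]=[C:2](C)C`, which bears C2 and C3, and partner B is `C=[N:6][N:5](C)C`, which bears N5 and N6. Does the path stop anywhere on the way? The path runs in one stage. What do the frontier orbitals of the separated molecules offer? The gap from the HOMO of partner A to the LUMO of partner B at B3LYP-D3(BJ)/def2-SVP, 7.1 eV, is larger than the gap from the HOMO of partner B to the LUMO of partner A at B3LYP-D3(BJ)/def2-SVP, 6.2 eV.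

Next comes the question of height, and for that a convention is needed. What follows is electronic energy at ωB97M-V/def2-TZVP on geometries from B3LYP-D3(BJ)/def2-SVP in the gas phase wherever nothing else is named, with each barrier counted from the separated molecules. What does it cost to bring each partner into shape, and what is left between them? The 23.1 kcal/mol of electronic energy to distort partner A, the 25.1 kcal/mol of electronic energy to distort partner B and the electronic interaction energy of 15.1 kcal/mol between them add up to the barrier of 63.3 kcal/mol in electronic energy above the separated molecules at B3LYP-D3(BJ)/def2-SVP in the gas phase. What height, then, does the step have to climb? The calculation gives a 67.2 kcal/mol barrier in electronic energy above the separated molecules at ωB97M-V/def2-TZVP//B3LYP-D3(BJ)/def2-SVP in the gas phase. The blind forecast of 52.0 kcal/mol for the barrier in electronic energy above the separated molecules at ωB97M-V/def2-TZVP//B3LYP-D3(BJ)/def2-SVP in the gas phase was 15.2 kcal/mol too low.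

Where do the atoms stand at the saddle point? For the contact at C3, the optimised structure has an N5-C3 distance of 1.58 Å at the transition state. The forecast of 2.05 Å for N5-C3 was 0.47 Å too long. The contact at C2 comes out with an N6-C2 distance of 2.09 Å. The forecast of 2.30 Å for N6-C2 was 0.21 Å too long. And the bond that has to break? It starts from an N5-N6 distance of 1.33 Å at the reactant end of the path and stands at an N5-N6 distance of 1.52 Å at the transition state.

Which atoms carry the motion across the saddle point? The structure has a single imaginary frequency of 269i cm-1. In that mode, N6-C2 makes up 65% of the stretching of the three forming and breaking bonds in the imaginary mode, and N5-C3 makes up 23% of the stretching of the three forming and breaking bonds in the imaginary mode.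

Distances alone leave open how much bonding is present, so a second measure is needed. By bond order is meant the Wiberg bond order in the IAO basis, by charge the IAO charge, at B3LYP-D3(BJ)/def2-SVP. The saddle point has an N5-C3 bond order of 0.80 at the transition state, an N6-C2 bond order of 0.39 and an N5-N6 bond order of 0.88. The old double bond stands at a C2-C3 bond order of 1.08. How far has each bond come from its starting value? N5-C3 has made 78% of its change in bond order; N6-C2 has made 40% of its change in bond order; N5-N6 has made 26% of its change in bond order. On average the three forming and breaking bonds stand at 48% of their change in bond order. And the look of the transition state as a whole? The blind forecast that the transition state would be central holds: the saddle point is central.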